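I start with the drawing: `C[C:6](=O)[C@@:3]1(C)[CH:1]=[CH:9][C:2](Br)=[CH:4]1`. The ring has five carbons and two double bonds. C3 is the one ring atom outside both double bonds, and it carries a methyl group and an acetyl group, joined through the carbonyl carbon C6. Its ring neighbours are C1 and C4, each with one hydrogen. C4 sits next to C2, the carbon that holds the bromine. C1 sits next to C9, and C9 stands between C1 and C2. The acetyl group has two neighbouring ring carbons to move to: C4 and C1.

I take the shift towards the group: `C[C:6](=O)[C@@:3]1(C)[CH:1]=[CH:9][C:2](Br)=[CH:4]1>>C[C:6](=O)[C@H:4]1[C:3](C)=[CH:1][CH:9]=[C:2]1Br`. Here C6-C4 forms and C6-C3 breaks. As drawn, C3-C1 and C2-C9 rise to double bonds, while C4-C2 and C9-C1 drop to single bonds.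

Now the shift to the remote carbon: `C[C:6](=O)[C@@:3]1(C)[CH:1]=[CH:9][C:2](Br)=[CH:4]1>>C[C:6](=O)[C@@H:1]1[C:3](C)=[CH:4][C:2](Br)=[CH:9]1`. Here C6-C1 forms and C6-C3 breaks. As drawn, C3-C4 and C9-C2 rise to double bonds, while C1-C9 and C2-C4 drop to single bonds. Both paths lose C6-C3. The landing site is what differs. In one product the carbon with the acetyl group is bonded directly to C2; in the other it is C1, with C9 between it and C2.

Three things are open. How high is each barrier? Is there a clear gap between them? What charge does each receiving carbon carry at its saddle point?

Both paths leave from one reactant. Here the level is ωB97M-V/def2-TZVP//B3LYP-D3(BJ)/def2-SVP in the gas phase, energies are told in electronic energy and a barrier is measured from the reactant at its lowest located minimum, save where something else is named. I also fix my terms for the transition states: by bond order is meant the Wiberg bond order in the IAO basis, by charge the IAO charge, at B3LYP-D3(BJ)/def2-SVP. On position along the reaction path, the transition state is central in both paths.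

Now the heights. In the calculation, the barrier in electronic energy above the reactant at its lowest located minimum at ωB97M-V/def2-TZVP//B3LYP-D3(BJ)/def2-SVP in the gas phase on the shift to the remote carbon path, 21.4 kcal/mol, and that on the shift towards the group path, 21.9 kcal/mol, are about the same. Put as a gap, the barrier in electronic energy above the reactant at its lowest located minimum at ωB97M-V/def2-TZVP//B3LYP-D3(BJ)/def2-SVP in the gas phase of the shift towards the group path and that of the shift to the remote carbon path lie 0.5 kcal/mol apart, which counts as about the same. Can I name one path here? The shift to the remote carbon path and the shift towards the group path lie too close to name a winner.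

Next I set the two transition states side by side. The two paths are about the same in the mean share of their change in bond order that the two forming and breaking bonds have made, the charge on C6, the charge on C3 and the synchronicity, all at the transition state. That leaves the receiving carbons. The optimised structures have a charge of -0.15 e on C1 at the transition state of the shift to the remote carbon path, and beside it stands a charge of -0.17 e on C4 at the transition state of the shift towards the group path.

I turn to the two products, which differ in where the acetyl group ends up. As computed, the reaction energy in electronic energy between the reactant and the product, each at its lowest located minimum at ωB97M-V/def2-TZVP//B3LYP-D3(BJ)/def2-SVP in the gas phase on the shift to the remote carbon path, -2.5 kcal/mol, and that on the shift towards the group path, -2.8 kcal/mol, are about the same.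

One check on the barriers remains. The barrier in electronic energy above the reactant at its lowest located minimum at B3LYP-D3(BJ)/def2-SVP in the gas phase on the shift to the remote carbon path, 18.7 kcal/mol, and that on the shift towards the group path, 18.9 kcal/mol, are about the same.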